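`CC(=O)N(C)[C:6]1=[CH:4][C@@H:8](C)[S:3](=O)(=O)[CH2:2]1>>CC(=O)N(C)[C:6](/[CH:4]=[CH:8]/C)=[CH2:2].O=[S:3]=O`

`C[Si](C)(C)O[C:6]1=[CH:4][C@@H:8](C)[S:3](=O)(=O)[CH2:2]1>>C[Si](C)(C)O[C:6](/[CH:4]=[CH:8]/C)=[CH2:2].O=[S:3]=O`

Each of the two reactions drawn here, read from left to right, is a cheletropic loss of sulfur dioxide from a 3-sulfolene to a diene.

The single change between the two structures is the group on C6: the acetyl(methyl)amino member carries an acetyl(methyl)amino group, bound to the ring through nitrogen, and the trimethylsiloxy member carries a trimethylsiloxy group, bound through oxygen. Each reactant is a five-membered cyclic sulfone with one double bond in the ring. Starting from the sulfur S3, the ring runs to the methylene carbon C2, then to C6, across the double bond to C4, and on to C8, which bears a methyl group and is bonded to S3. The same two bonds break in both members, C8-S3 and C2-S3, so S3 leaves with its two oxygen atoms. Within the carbon chain, C8-C4 rises to a double bond, C6-C2 rises to a double bond, and C4-C6 drops to a single bond. The varied group sits on C6, which holds no bond to S3. C6 is directly bonded to C2 and is separated from C8 by C4. The products are sulfur dioxide and an open-chain diene, in which C2 is a terminal methylene carbon, C6 keeps the varied group, and C8 keeps its methyl group, with the C8-C4 double bond drawn trans.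

Two barriers that lie 1.0 kcal/mol or less apart count as too close to call; a barrier means, for both members, the height above the reactant at its lowest located minimum; the geometries come from B3LYP-D3(BJ)/def2-SVP for both levels; electronic energy and the gas phase apply to every barrier here.

The barriers at B3LYP-D3(BJ)/def2-SVP are 19.2 kcal/mol for the acetyl(methyl)amino member and 15.1 kcal/mol for the trimethylsiloxy member; the trimethylsiloxy member's is the lower by 4.1 kcal/mol.

At B3LYP-D3(BJ)/def2-TZVP, the acetyl(methyl)amino member has a barrier of 23.2 kcal/mol and the trimethylsiloxy member one of 20.0 kcal/mol; the trimethylsiloxy member's is the lower by 3.2 kcal/mol.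

The acetyl(methyl)amino member's barrier moves by +4.0 kcal/mol from B3LYP-D3(BJ)/def2-SVP to B3LYP-D3(BJ)/def2-TZVP, the trimethylsiloxy member's by +4.9 kcal/mol; the gap between the two, counted as the trimethylsiloxy member's barrier less the acetyl(methyl)amino member's, changes from -4.1 kcal/mol to -3.2 kcal/mol, by 0.9 kcal/mol.

With 438 pairs of 294 reactions of this class counted, a single barrier moves by a median of 4.9 kcal/mol, the gap of a pair by a median of 0.5 kcal/mol, signs left aside; eight of ten gaps stay within 1.2 kcal/mol; counted over the 266 pairs whose gap is called at B3LYP-D3(BJ)/def2-SVP: the same order at B3LYP-D3(BJ)/def2-TZVP in 223, the other order in none, too close to call in 43; this pair is one of those counted.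

For a further pair of this class, the gap at B3LYP-D3(BJ)/def2-SVP stands for the gap at B3LYP-D3(BJ)/def2-TZVP, give or take 1.2 kcal/mol in eight cases of ten; against a gap's 0.5 kcal/mol, a barrier's own median move is 4.9 kcal/mol: twice as much or more; none of these numbers says how accurate either level is.

This pair's own move of the gap, 0.9 kcal/mol, lies within the 1.2 kcal/mol that covers eight cases of ten; the trimethylsiloxy member has the lower barrier at B3LYP-D3(BJ)/def2-SVP and at B3LYP-D3(BJ)/def2-TZVP alike: the order holds.

How often such an estimate holds was counted on some computed cases of the class; for further cases it may hold less often.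

The barriers are better taken from ωB97M-V/def2-TZVP, which on the same geometries gives 32.6 kcal/mol for the acetyl(methyl)amino member and 29.4 kcal/mol for the trimethylsiloxy member.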